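The forecaster had the drawn structures, the bonds that change, the level and the medium to go on, and no number from the calculation. The reaction as drawn is `CS[C:8]([O:2][C@@H:5](CC(=O)C(F)(F)F)[CH2:9]C)=[S:7]>>C/[CH:9]=[CH:5]/CC(=O)C(F)(F)F.CS[C:8](=[O:2])[SH:7]`. The step drawn here, read from left to right, is a Chugaev elimination.

In the reactant, `CS[C:8]([O:2][C@@H:5](CC(=O)C(F)(F)F)[CH2:9]C)=[S:7]`, C5 carries O2, a methylene group and C9. O2 links C5 to C8, and C8 bears the thione sulfur S7 and a sulfur-bound methyl group. C9 carries H9 and a methyl group. Beyond the methylene group stands a ketone carbonyl with a trifluoromethyl group. Counted from O2, both C9 and S7 lie two bonds away, one through C5 and the other through C8. H9-S7 forms, while H9-C9 and C5-O2 break. C9-C5 rises to a double bond, O2-C8 rises to a double bond, and C8-S7 drops to a single bond. The atoms H9, S7, C8, O2, C5 and C9 make up the ring of six reacting atoms at the transition state. The products are the alkene `C/C=C/CC(=O)C(F)(F)F` and `CSC(=O)S`.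

The forecaster reasoned that the step would be pericyclic in character, with no charged intermediate. The forecaster judged that the barrier would come mainly from two costs: closing the chain into the ring and stretching a strong carbon-hydrogen bond against a weak, long sulfur-hydrogen bond. Substituent effects should be small. The secondary position of C5 should help a developing partial positive character there. Removal of hydrogen from C9 should give an internal alkene, which the forecaster mistook for the more substituted one (elimination to either side of C5 gives a disubstituted alkene) and so expected to lower the barrier slightly. The trifluoroacetyl-bearing chain was thought to exert a mild inductive pull on C5. The forecaster expected this pull to nearly cancel the gain from the secondary position. The forecaster concluded that the two costs of the ring process would set the height almost alone.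

For the geometry, the forecaster pictured H9 roughly midway between C9 and S7. H9-C9 should be clearly stretched at the transition state. H9-S7 should still be long against its final value. The forecaster concluded that the transition state would be central because bond breaking and bond making would be about equally far along.

The height of the step is the next question. What follows is electronic energy at ωB97M-V/def2-TZVP on geometries from B3LYP-D3(BJ)/def2-SVP in the gas phase, with each barrier counted from the minimum at the reactant end of the path, wherever nothing else is named. The calculation gives a barrier of 38.5 kcal/mol in electronic energy above the minimum at the reactant end of the path at ωB97M-V/def2-TZVP//B3LYP-D3(BJ)/def2-SVP in the gas phase. The blind forecast of 33.0 kcal/mol for the barrier in electronic energy above the minimum at the reactant end of the path at ωB97M-V/def2-TZVP//B3LYP-D3(BJ)/def2-SVP in the gas phase came out 5.5 kcal/mol too low. The overall balance of the step is a reaction energy that comes to 2.0 kcal/mol in electronic energy between the minima at the two ends of the path at ωB97M-V/def2-TZVP//B3LYP-D3(BJ)/def2-SVP in the gas phase.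

The geometry of the bonds drawn as forming or breaking comes next. On the carbon side, the optimised structures pair H9-C9 measuring 1.10 Å at the reactant end of the path with H9-C9 measuring 1.22 Å at the transition state. The forecast of 1.36 Å for H9-C9 came out 0.14 Å too long. On the sulfur side, the path pairs H9-S7 measuring 1.36 Å at the product end of the path with H9-S7 measuring 1.87 Å at the transition state. The forecast of 1.64 Å for H9-S7 came out 0.23 Å too short. The carbon-oxygen bond runs from C5-O2 measuring 1.45 Å at the reactant end of the path to C5-O2 measuring 2.09 Å at the transition state.

The electronic structure of the saddle point remains. The bond orders are of Wiberg's kind, in the IAO basis and the charges are IAO charges, at B3LYP-D3(BJ)/def2-SVP. The bonds drawn as forming or breaking appear as H9-S7 with a bond order of 0.27 at the transition state, H9-C9 with a bond order of 0.62 and C5-O2 with a bond order of 0.29. Elsewhere in the ring stand C9-C5 with a bond order of 1.28, O2-C8 with a bond order of 1.46 and C8-S7 with a bond order of 1.33. Among the charges, the calculation pairs O2 with a charge of -0.32 e at the reactant end of the path with O2 with a charge of -0.46 e at the transition state. The thione sulfur pairs S7 with a charge of -0.19 e at the reactant end of the path with S7 with a charge of -0.19 e at the transition state.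

Progress along the path can now be read bond by bond. H9-S7 has made 29% of its change in bond order, and H9-C9 has made 34% of its change in bond order. C5-O2 has made 67% of its change in bond order. At the transition state, H9-S7 is less advanced than C5-O2, and at the transition state, C5-O2 is further along than H9-C9. Along the path the bonds change in one stage. The three forming and breaking bonds have made 43% of their change in bond order on average at the transition state. As for the place of the saddle point on the path, the blind forecast that the transition state would be central holds: this is a central transition state.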